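Five atoms make up the ring of the reacting atoms at the saddle point of `c1ccc([CH:7]=[N+:8]=[N-:6])cc1.CC[C:2]#[CH:4]>>CC[C:2]1=[CH:4][C@H:7](c2ccccc2)[N:8]=[N:6]1`: C7, N8, N6, C2 and C4. In the diazo compound, C7 carries the phenyl ring and a hydrogen and is doubly bonded to N8, which bears the formal positive charge, while N6 at the end of the chain bears the formal negative charge. In the alkyne, C4 carries the hydrogen and C2 carries the ethyl group.

Which bonds must change? Two bonds form, C7-C4 and N6-C2. C7-N8 drops to a single bond, and C4-C2, triple on the left, is drawn double in the product. The step drawn here, read from left to right, is a 1,3-dipolar cycloaddition of a diazo compound to an alkyne.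

Where do the structures come from? The saddle point and the minima on both sides were optimised at B3LYP-D3(BJ)/def2-SVP, and every other level named below is a single point on those geometries. Here the level is B3LYP-D3(BJ)/def2-SVP in the gas phase, energies are told in electronic energy and a barrier is measured from the separated molecules, save where something else is named.

How high is the barrier at the geometry's own level? For this saddle point the calculation gives a barrier of 13.5 kcal/mol at B3LYP-D3(BJ)/def2-SVP in the gas phase, in electronic energy, above the separated molecules.

What do the other levels give for the same saddle point? The next two levels share a basis set. One of them yields a barrier of 17.9 kcal/mol at B3LYP/6-31G(d)//B3LYP-D3(BJ)/def2-SVP in the gas phase, in electronic energy, above the separated molecules. The other yields a barrier of 11.7 kcal/mol at B3LYP-D3(BJ)/6-31G(d)//B3LYP-D3(BJ)/def2-SVP in the gas phase, in electronic energy, above the separated molecules. The remaining two levels share a functional and differ in basis set. Here the first entry is a barrier of 16.6 kcal/mol at ωB97X-D/def2-SVP//B3LYP-D3(BJ)/def2-SVP in the gas phase, in electronic energy, above the separated molecules. The second entry is a barrier of 19.1 kcal/mol at ωB97X-D/def2-TZVP//B3LYP-D3(BJ)/def2-SVP in the gas phase, in electronic energy, above the separated molecules.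

What separates the two sides of the step? The geometry's own level assigns a reaction energy of -49.3 kcal/mol at B3LYP-D3(BJ)/def2-SVP in the gas phase, in electronic energy, between the separate, relaxed molecules of the two sides. The same four single-point levels come next, in the same sequence. The calculation opens this series with a reaction energy of -47.0 kcal/mol at B3LYP/6-31G(d)//B3LYP-D3(BJ)/def2-SVP in the gas phase, in electronic energy, between the separate, relaxed molecules of the two sides. Beside it stands a reaction energy of -53.5 kcal/mol at B3LYP-D3(BJ)/6-31G(d)//B3LYP-D3(BJ)/def2-SVP in the gas phase, in electronic energy, between the separate, relaxed molecules of the two sides. The third entry is a reaction energy of -56.0 kcal/mol at ωB97X-D/def2-SVP//B3LYP-D3(BJ)/def2-SVP in the gas phase, in electronic energy, between the separate, relaxed molecules of the two sides. The series closes with a reaction energy of -51.6 kcal/mol at ωB97X-D/def2-TZVP//B3LYP-D3(BJ)/def2-SVP in the gas phase, in electronic energy, between the separate, relaxed molecules of the two sides.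

How far does the barrier at each level stand from the barrier at the geometry's own level? Take the levels again in the same sequence. For the opening level, from B3LYP-D3(BJ)/def2-SVP to B3LYP/6-31G(d)//B3LYP-D3(BJ)/def2-SVP the barrier, counted from the separated molecules, rises by 4.4 kcal/mol; both barriers are in electronic energy in the gas phase. For its partner on the same basis set, from B3LYP-D3(BJ)/def2-SVP to B3LYP-D3(BJ)/6-31G(d)//B3LYP-D3(BJ)/def2-SVP the barrier, counted from the separated molecules, falls by 1.8 kcal/mol; both barriers are in electronic energy in the gas phase. Among the remaining pair, from B3LYP-D3(BJ)/def2-SVP to ωB97X-D/def2-SVP//B3LYP-D3(BJ)/def2-SVP the barrier, counted from the separated molecules, rises by 3.1 kcal/mol; both barriers are in electronic energy in the gas phase. For the last level of the series, from B3LYP-D3(BJ)/def2-SVP to ωB97X-D/def2-TZVP//B3LYP-D3(BJ)/def2-SVP the barrier, counted from the separated molecules, rises by 5.6 kcal/mol; both barriers are in electronic energy in the gas phase.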